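In `C[Si](C)(C)C/[CH:2]=[CH:4]\[CH2:1][O:3][CH:7]=[CH2:9]` the reacting atoms form one open chain of six atoms. The vinyl group, C9 and C7, sits on the oxygen O3. O3 is bonded to the methylene carbon C1, C1 is bonded to C4, and C4 is joined by a double bond to C2. The compound is an allyl vinyl ether. C2 bears a trimethylsilylmethyl group, the one substituent on these six atoms, and its silicon stands one carbon away from C2, outside the chain. The double bond between C2 and C4 is drawn cis, with this group and C1 on the same side.

The changes can be read from the two ends of `C[Si](C)(C)C/[CH:2]=[CH:4]\[CH2:1][O:3][CH:7]=[CH2:9]>>C[Si](C)(C)C[C@@H:2]([CH2:9][CH:7]=[O:3])[CH:4]=[CH2:1]`. C9-C2 forms and O3-C1 breaks. C7-O3 rises to a double bond and C1-C4 rises to a double bond, while C9-C7 drops to a single bond and C4-C2 drops to a single bond. C7 thus ends as an aldehyde carbon, C1 as the methylene end of a terminal alkene, and C2 as a saturated carbon carrying the silylmethyl group.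

Both paths make and break exactly these bonds. The fork lies in the shape of the transition state: the reacting atoms form a ring of six atoms, a chair on one path and a boat on the other. The products, `[CH2:1]=[CH:4][C@H:2]([CH2:9][CH:7]=[O:3])C[Si](C)(C)C` from the chair and `[CH2:1]=[CH:4][C@@H:2]([CH2:9][CH:7]=[O:3])C[Si](C)(C)C` from the boat, are drawn as mirror images, but the reactant is achiral and each path gives both enantiomers.

The forecaster reasoned that the cis group on C2 would be forced into a pseudo-axial position in the chair, at some cost. The forecaster expected that the methylene spacer would keep the silicon one atom from the ring and the penalty moderate. The boat should suffer eclipsing along the forming and breaking bonds and a close approach of flagpole positions, a penalty that would not depend on the substituents. The forecaster expected that the chair path would have the lower barrier, by a margin that would be reduced by the axial group.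

Barriers are counted from the reactant at its lowest located minimum; unless something else is named they are given in electronic energy, in the gas phase, at ωB97M-V/def2-TZVP//B3LYP-D3(BJ)/def2-SVP. On the ordering of the two paths, the blind forecast that the chair path would have the lower barrier holds: the barrier in electronic energy above the reactant at its lowest located minimum at ωB97M-V/def2-TZVP//B3LYP-D3(BJ)/def2-SVP in the gas phase on the chair path, 34.4 kcal/mol, is lower than that on the boat path, 39.2 kcal/mol. The blind forecast of 3.0 kcal/mol for the gap by which the chair path would lie below the other, both barriers taken in electronic energy above the reactant at its lowest located minimum at ωB97M-V/def2-TZVP//B3LYP-D3(BJ)/def2-SVP in the gas phase, came out 1.8 kcal/mol too small, which counts as a hit.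

Stated for the paths themselves, the barrier in electronic energy above the reactant at its lowest located minimum at ωB97M-V/def2-TZVP//B3LYP-D3(BJ)/def2-SVP in the gas phase of the boat path lies 4.8 kcal/mol above that of the chair path. The chair path is favoured over the boat path, of the paths computed. For comparison, the barrier in electronic energy above the reactant at its lowest located minimum at B3LYP-D3(BJ)/def2-SVP in the gas phase on the chair path, 29.4 kcal/mol, is lower than that on the boat path, 33.1 kcal/mol. The products stand beyond the two saddle points, and the reaction energy in electronic energy between the separate, relaxed molecules of the two sides at ωB97M-V/def2-TZVP//B3LYP-D3(BJ)/def2-SVP in the gas phase on the chair path, -13.7 kcal/mol, and that on the boat path, -13.7 kcal/mol, are about the same.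

The geometries of the two saddle points come next. By bond order is meant the Wiberg bond order in the IAO basis, at B3LYP-D3(BJ)/def2-SVP. The computed structure on the first path has lengths of 2.41 Å for C9-C2 and 1.97 Å for O3-C1 at the chair transition state. At the chair transition state, O3-C1 is further along than C9-C2. Its counterpart comes with lengths of 2.51 Å for C9-C2 and 2.06 Å for O3-C1 at the boat transition state. O3-C1 is further along than C9-C2 at the boat transition state.

Set side by side, the two structures can be placed along the path. The transition state is central in both paths, and the mean share of their change in bond order that the two forming and breaking bonds have made at the chair transition state, 43%, and that at the boat transition state, 46%, are about the same. The synchronicity at the boat transition state, 0.59, is smaller than that at the chair transition state, 0.67. For the forming bond, C9-C2 at the chair transition state, 2.41 Å, is shorter than that bond at the boat transition state, 2.51 Å.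

And the O3-C1 distance at the transition state: does it go along with the barrier?

In this pair the lower barrier in electronic energy above the reactant at its lowest located minimum at ωB97M-V/def2-TZVP//B3LYP-D3(BJ)/def2-SVP in the gas phase goes with the shorter O3-C1 distance at the transition state.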